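Start with what sits on the reacting atoms, because you can read all of it before any calculation. In `[CH3:4][OH:5]`, C4 bears H4 and O5, and O5 bears H5. In `C1CC1[CH:8]=[O:6]`, C8 is double-bonded to O6 and joined to the cyclopropyl ring. What do you get on the other side? Across the arrow you find `[CH2:4]=[O:5]` and `C1CC1[CH2:8][OH:6]`. Now compare the two sides, atom by atom. Two bonds break, H4-C4 and O5-H5, and two form, H4-C8 and H5-O6. C4-O5 rises to a double bond, and C8-O6 drops to a single bond.

As drawn, from left to right, this step is an uncatalysed transfer of two hydrogens from an alcohol to a carbonyl group.

How high should that climb be? The forecaster pictured both hydrogens moving through one cyclic arrangement. It reasoned that the H4-C4 and O5-H5 bonds would be strong and would both have to break at once with no metal or acid present. It argued that the forming bonds should repay this only in part at the saddle point.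

What about the balance of the step? The forecaster reasoned that making formaldehyde would be costly. It reasoned that this carbonyl would be the least stabilised of all. It expected the cyclopropyl group to stabilise the aldehyde by conjugating with the carbonyl. It judged that reducing that aldehyde should release less than the oxidation of methanol would consume. It concluded that the step should be uphill.

Before any energy, fix the convention: unless something else is named, an energy here is an electronic energy at ωB97M-V/def2-TZVP on geometries from B3LYP-D3(BJ)/def2-SVP in the gas phase, and a barrier is counted from the separated molecules. So how high is the saddle point? The calculation finds a 33.4 kcal/mol barrier in electronic energy above the separated molecules at ωB97M-V/def2-TZVP//B3LYP-D3(BJ)/def2-SVP in the gas phase. The blind forecast of 40.0 kcal/mol for the barrier in electronic energy above the separated molecules at ωB97M-V/def2-TZVP//B3LYP-D3(BJ)/def2-SVP in the gas phase was 6.6 kcal/mol too high.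

Does that height depend on the method you ask? Set the methods side by side: with the saddle point and the minima on both sides kept as optimised at B3LYP-D3(BJ)/def2-SVP, the barrier in electronic energy above the separated molecules in the gas phase comes to 25.2 kcal/mol at B3LYP-D3(BJ)/def2-SVP, 32.9 kcal/mol at M06-2X/6-311+G(d,p), 22.9 kcal/mol at PBE0-D3(BJ)/def2-SVP, 29.0 kcal/mol at ωB97X-D/def2-SVP and 33.4 kcal/mol at ωB97M-V/def2-TZVP. Which way does each one move it? First, in electronic energy in the gas phase, the change from B3LYP-D3(BJ)/def2-SVP to ωB97X-D/def2-SVP//B3LYP-D3(BJ)/def2-SVP raises the barrier, counted from the separated molecules, by 3.8 kcal/mol. Next, in electronic energy in the gas phase, the change from B3LYP-D3(BJ)/def2-SVP to M06-2X/6-311+G(d,p)//B3LYP-D3(BJ)/def2-SVP raises the barrier, counted from the separated molecules, by 7.7 kcal/mol. Then, in electronic energy in the gas phase, the change from B3LYP-D3(BJ)/def2-SVP to PBE0-D3(BJ)/def2-SVP//B3LYP-D3(BJ)/def2-SVP lowers the barrier, counted from the separated molecules, by 2.3 kcal/mol.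

What does a surrounding continuum do? Take the four models in turn. First, going from the gas phase to a conductor-like polarizable continuum model of acetonitrile at B3LYP-D3(BJ)/def2-SVP, in electronic energy, raises the barrier, counted from the separated molecules, by 1.5 kcal/mol. Next, going from the gas phase to the SMD (solvation model based on density) continuum model of acetonitrile at B3LYP-D3(BJ)/def2-SVP, in electronic energy, moves the barrier, counted from the separated molecules, by 0.3 kcal/mol, which counts as about the same. Then, going from the gas phase to a conductor-like polarizable continuum model of toluene at B3LYP-D3(BJ)/def2-SVP, in electronic energy, moves the barrier, counted from the separated molecules, by 0.9 kcal/mol, which counts as about the same. Last, going from the gas phase to the SMD (solvation model based on density) continuum model of toluene at B3LYP-D3(BJ)/def2-SVP, in electronic energy, moves the barrier, counted from the separated molecules, by 0.1 kcal/mol, which counts as about the same.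

Where does the step lead? The path has an 11.2 kcal/mol reaction energy in electronic energy between the minima at the two ends of the path at ωB97M-V/def2-TZVP//B3LYP-D3(BJ)/def2-SVP in the gas phase. It also has a 13.3 kcal/mol reaction energy in electronic energy between the minima at the two ends of the path at B3LYP-D3(BJ)/def2-SVP in the gas phase. The two sides have a 7.5 kcal/mol reaction energy in electronic energy between the separate, relaxed molecules of the two sides at ωB97M-V/def2-TZVP//B3LYP-D3(BJ)/def2-SVP in the gas phase. The blind forecast of 6.0 kcal/mol for the reaction energy in electronic energy between the separate, relaxed molecules of the two sides at ωB97M-V/def2-TZVP//B3LYP-D3(BJ)/def2-SVP in the gas phase was 1.5 kcal/mol too low, which counts as a hit.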